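`C/[CH:3]=[N+:6](/C)[O-:9].C[C:5]#[CH:2]`

Which bonds have to be made here, and which have to give way? C3-C2 forms and O9-C5 forms; these are the two new bonds that join `C/[CH:3]=[N+:6](/C)[O-:9]` to `C[C:5]#[CH:2]` and give `C[C@H:3]1[N:6](C)[O:9][C:5](C)=[CH:2]1`. Reading the drawn structures, C3-N6 drops to a single bond. The triple bond C2-C5 is drawn as a double bond in the product. C3 carries a methyl group and a hydrogen, N6 a methyl group, C5 a methyl group, and C2 only a hydrogen. O9 bears the formal negative charge and N6 the positive one in the starting material, and neither charge remains in the product. At the saddle point the reacting atoms form a ring of five atoms.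

What has to be known before any height can be quoted? A convention has to be fixed: energies are given in electronic energy at B3LYP-D3(BJ)/def2-SVP in the gas phase, unless something else is named, and a barrier is counted from the separated molecules. The saddle point and the minima on both sides were optimised at B3LYP-D3(BJ)/def2-SVP, and every other level is a single point on those geometries.

How high is the climb at the geometry's own level? The calculation gives a 9.9 kcal/mol barrier in electronic energy above the separated molecules at B3LYP-D3(BJ)/def2-SVP in the gas phase. What does a change of functional, or of basis set, do to that number? Taking the other levels one by one, the calculation gives a 12.2 kcal/mol barrier in electronic energy above the separated molecules at M06-2X/def2-SVP//B3LYP-D3(BJ)/def2-SVP in the gas phase. With the same functional and the other basis set it gives a 16.1 kcal/mol barrier in electronic energy above the separated molecules at M06-2X/def2-TZVP//B3LYP-D3(BJ)/def2-SVP in the gas phase. The next functional yields an 8.6 kcal/mol barrier in electronic energy above the separated molecules at PBE0-D3(BJ)/def2-SVP//B3LYP-D3(BJ)/def2-SVP in the gas phase. The remaining one yields a 12.7 kcal/mol barrier in electronic energy above the separated molecules at ωB97X-D/def2-SVP//B3LYP-D3(BJ)/def2-SVP in the gas phase.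

And what lies on the product side? At the geometry's own level the calculation gives a reaction energy of -48.8 kcal/mol in electronic energy between the separate, relaxed molecules of the two sides at B3LYP-D3(BJ)/def2-SVP in the gas phase. In the same order of levels there follows a reaction energy of -52.7 kcal/mol in electronic energy between the separate, relaxed molecules of the two sides at M06-2X/def2-SVP//B3LYP-D3(BJ)/def2-SVP in the gas phase. Then comes a reaction energy of -46.7 kcal/mol in electronic energy between the separate, relaxed molecules of the two sides at M06-2X/def2-TZVP//B3LYP-D3(BJ)/def2-SVP in the gas phase. The calculation further gives a reaction energy of -55.9 kcal/mol in electronic energy between the separate, relaxed molecules of the two sides at PBE0-D3(BJ)/def2-SVP//B3LYP-D3(BJ)/def2-SVP in the gas phase. It closes the series with a reaction energy of -53.7 kcal/mol in electronic energy between the separate, relaxed molecules of the two sides at ωB97X-D/def2-SVP//B3LYP-D3(BJ)/def2-SVP in the gas phase.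

How much does the barrier move against the level of the geometry, and which way? According to the calculation, going from B3LYP-D3(BJ)/def2-SVP to M06-2X/def2-SVP//B3LYP-D3(BJ)/def2-SVP, in electronic energy in the gas phase, raises the barrier, counted from the separated molecules, by 2.3 kcal/mol. With the other basis set, going from B3LYP-D3(BJ)/def2-SVP to M06-2X/def2-TZVP//B3LYP-D3(BJ)/def2-SVP, in electronic energy in the gas phase, raises the barrier, counted from the separated molecules, by 6.1 kcal/mol. For the next functional, going from B3LYP-D3(BJ)/def2-SVP to PBE0-D3(BJ)/def2-SVP//B3LYP-D3(BJ)/def2-SVP, in electronic energy in the gas phase, lowers the barrier, counted from the separated molecules, by 1.3 kcal/mol. For the remaining one, going from B3LYP-D3(BJ)/def2-SVP to ωB97X-D/def2-SVP//B3LYP-D3(BJ)/def2-SVP, in electronic energy in the gas phase, raises the barrier, counted from the separated molecules, by 2.8 kcal/mol.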